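Question: for the endo addition of `[CH2:7]=[CH:6]/[CH:2]=[CH:5]/Cl` to `C/[CH:3]=[CH:1]/C#N`, what does a forecast made from the structures alone say about the barrier, the lengths of the two forming bonds and the position of the transition state, and what does the calculation return for each item?

The forecaster pictured a ring closure in which both new bonds would be made within one event. It reasoned that the cyano group would pull electron density out of the alkene and would leave C3 as the electrophilic end. The forecaster thought that the chlorine on C5 would donate weakly through its lone pairs, so that the frontier coefficient at C7 should be enlarged. From this pairing of coefficients the forecaster expected C7-C3 to be the shorter contact at the saddle point. C5-C1 would join two substituted carbons, and it was expected to stay stretched out. For the barrier, the forecaster reasoned from the plain parent case of a diene adding to an alkene that carries a cyano group. It expected the methyl group and the chlorine to add a mild cost, and it expected them to bring only weak electronic benefit. The forecaster thought that both new contacts would remain long against their final values and that the pi system would be little disturbed, so the transition state should lie early.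

Now the structures as drawn, with their labels: `Cl/[CH:5]=[CH:2]/[CH:6]=[CH2:7].C/[CH:3]=[CH:1]/C#N>>C[C@H:3]1[CH2:7][CH:6]=[CH:2][C@H:5](Cl)[C@@H:1]1C#N`. To fix the names, partner A is `[CH2:7]=[CH:6]/[CH:2]=[CH:5]/Cl`, which bears C2, C5, C6 and C7, and partner B is `C/[CH:3]=[CH:1]/C#N`, which bears C1 and C3. C7-C3 and C5-C1 are the two bonds that form, and they close a ring of six atoms. In the drawn product C6-C2 rises to a double bond, while C7-C6, C5-C2 and C3-C1 each drop to a single bond.

Geometry comes next. The optimised saddle point has C7-C3 measuring 2.13 Å at the transition state, and the forecast of 2.17 Å for C7-C3 came out 0.04 Å too long, which counts as a hit. The other contact appears with C5-C1 measuring 2.37 Å. The forecast of 2.38 Å for C5-C1 came out 0.01 Å too long, which counts as a hit. For reference, the finished ring has C7-C3 measuring 1.54 Å at the product end of the path and C5-C1 measuring 1.54 Å. The vibration that carries the system over the saddle point is a single imaginary frequency of 489i cm-1.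

The height of the saddle point needs a convention, stated once: barriers are counted from the separated molecules; unless something else is named they are given in electronic energy, in the gas phase, at ωB97M-V/def2-TZVP//B3LYP-D3(BJ)/def2-SVP. Splitting the climb into its parts, the 20.1 kcal/mol of electronic energy to distort partner A, the 12.0 kcal/mol of electronic energy to distort partner B and the electronic interaction energy of -16.7 kcal/mol between them add up to the barrier of 15.4 kcal/mol in electronic energy above the separated molecules at B3LYP-D3(BJ)/def2-SVP in the gas phase. With the energy refined on the same geometry, the calculation finds a 21.6 kcal/mol barrier in electronic energy above the separated molecules at ωB97M-V/def2-TZVP//B3LYP-D3(BJ)/def2-SVP in the gas phase. As to that quantity, the blind forecast of 23.0 kcal/mol for the barrier in electronic energy above the separated molecules at ωB97M-V/def2-TZVP//B3LYP-D3(BJ)/def2-SVP in the gas phase came out 1.4 kcal/mol too high, which counts as a hit. Beyond the saddle point the ring closure ends with a reaction energy of -43.2 kcal/mol in electronic energy between the separate, relaxed molecules of the two sides at ωB97M-V/def2-TZVP//B3LYP-D3(BJ)/def2-SVP in the gas phase.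

What remains is how far the bonding has come at the saddle point. A word on definitions: the charges are IAO charges and the bond orders are of Wiberg's kind, in the IAO basis, at B3LYP-D3(BJ)/def2-SVP. Among the bonds of the reacting ring, the analysis shows a C7-C3 bond order of 0.43 at the transition state and a C5-C1 bond order of 0.28. In terms of progress, on average the two forming bonds stand at 36% of their change in bond order. On where the saddle point lies along the path, the blind forecast that the transition state would be early holds: the transition state is early.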